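`C[C:4]1=[CH:5][NH:2]C(=O)C1`

Question: for the shift of H5 from C5 to C4 in `CC1=CNC(=O)C1`, what did a forecast made from the structures alone expect of the barrier and the transition state, and what does the calculation give?

The forecaster could see the two drawn structures, the list of bonds that change, and the method that would be applied. It could see no energy, no length and no bond order from the calculation. The labelled reaction is `C[C:4]1=[CH:5][NH:2]C(=O)C1>>C[C@H:4]1CC(=O)[NH+:2]=[C-:5]1`. The reactant is a five-membered ring that holds the nitrogen N2, a carbonyl group next to it, a methylene group, and the double bond C4-C5. C4 carries the methyl group. C5 carries H5 and is bonded to N2. In the product `C[C@@H:4]1[C-:5]=[NH+:2]C(=O)C1` the hydrogen sits on C4, which has become a saturated stereocentre. C5 is drawn with a negative formal charge and N2 with a positive one. C5-H5 breaks and C4-H5 forms. C4-C5 drops to a single bond, and C5-N2 rises to a double bond. The three reacting atoms C4, C5 and H5 form a three-membered ring at the transition state.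

The forecaster reasoned that the shift would undo the conjugation between N2 and the double bond and would separate charge, so that the product should lie high above the reactant. It reasoned further that the carbonyl group next to N2 would pull density from the nitrogen, so that N2 should support C5 poorly. From this steep climb the forecaster concluded that the transition state would be late. H5 was expected to have made the greater part of its way to C4. For the three-atom bridge the forecaster expected two distances to H5 of like size, and it expected the forming bond to be the shorter one and the breaking bond to be clearly stretched. For the barrier the forecaster argued that a shift of hydrogen between neighbouring carbons of an alkene should face severe orbital constraints. It allowed that the nitrogen might give some relief, and it still expected a very high barrier.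

Now the calculation, beginning with the geometry. The path runs in one stage. The saddle point has a single imaginary frequency of 1249i cm-1. The start of the path has C5-H5 at 1.09 Å at the reactant end of the path, and its finish has C4-H5 at 1.11 Å at the product end of the path. Between these the hydrogen bridges the two carbons: C5-H5 at the transition state, 1.30 Å, is shorter than C4-H5, 1.35 Å.

How far have the bonds changed at that point? A convention is needed here: by bond order is meant the Wiberg bond order in the IAO basis, by charge the IAO charge, at B3LYP-D3(BJ)/def2-SVP. The calculation gives a bond order of 0.42 for C4-H5 at the transition state and a bond order of 0.48 for C5-H5. In the ring it gives a bond order of 1.40 for C4-C5 and a bond order of 1.17 for C5-N2. As a measure of progress, the two forming and breaking bonds have made 48% of their change in bond order on average. The charge at the carbon that gives up the hydrogen can be read at two points. The calculation gives a charge of -0.07 e on C5 at the reactant end of the path, and then a charge of -0.23 e on C5 at the transition state.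

How high is the saddle point? On the energies, what follows is electronic energy at ωB97M-V/def2-TZVP on geometries from B3LYP-D3(BJ)/def2-SVP in the gas phase wherever nothing else is named, with each barrier counted from the minimum at the reactant end of the path. The calculation gives a barrier of 58.4 kcal/mol in electronic energy above the minimum at the reactant end of the path at ωB97M-V/def2-TZVP//B3LYP-D3(BJ)/def2-SVP in the gas phase. For the whole step it gives a reaction energy of 35.4 kcal/mol in electronic energy between the minima at the two ends of the path at ωB97M-V/def2-TZVP//B3LYP-D3(BJ)/def2-SVP in the gas phase.

The verdicts can now be taken guess by guess. On the energy: the blind forecast of 78.0 kcal/mol for the barrier in electronic energy above the minimum at the reactant end of the path at ωB97M-V/def2-TZVP//B3LYP-D3(BJ)/def2-SVP in the gas phase came out 19.6 kcal/mol too high. On the place of the saddle point along the path: the blind forecast that the transition state would be late does not hold: this is a central transition state. On the forming bond: the blind forecast of 1.22 Å for C4-H5 at the transition state came out 0.13 Å too short, which counts as a hit. On the breaking bond: the forecast of 1.42 Å for C5-H5 came out 0.12 Å too long, which counts as a hit.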